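Before trusting any number, look at what is drawn: `C[C-:4]([CH:6]=[CH2:3])[N+:2](c1cccc(Cl)c1)=[CH2:5]>>C[C:4]1=[CH:6][CH2:3][CH2:5][N:2]1c1cccc(Cl)c1`. On the left, C4 carries the formal minus charge, a methyl group and a vinyl group made up of C6 and C3. Its neighbour N2 carries the formal plus charge, a meta-chlorophenyl ring and a methylene end, C5, joined to it by a double bond. On the right, C5-C3 is a new bond. C4-C6 rises to a double bond, N2-C5 drops to a single bond, and C6-C3 drops to a single bond. The formal charges are gone, and the ring in the product has five atoms, one of them nitrogen.

The step drawn here, read from left to right, is a 1,5-electrocyclisation of a C-vinyl azomethine ylide.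

What has to be known about this step? How high is the saddle point, and counted from what? Is that one number, or does it move when the method or the surrounding medium is changed? Where does the path end?

Any barrier needs its terms stated, and for this step they are the setting, unless another is named: electronic energy, ωB97M-V/def2-TZVP//B3LYP-D3(BJ)/def2-SVP, the gas phase, with a barrier measured from the reactant at its lowest located minimum. On those terms, the calculation finds a 9.4 kcal/mol barrier at ωB97M-V/def2-TZVP//B3LYP-D3(BJ)/def2-SVP in the gas phase, in electronic energy, above the reactant at its lowest located minimum.

How much hangs on the method? Across the methods compared, one set of structures, the saddle point and the minima on both sides as optimised at B3LYP-D3(BJ)/def2-SVP, gives a barrier in electronic energy above the reactant at its lowest located minimum in the gas phase of 10.8 kcal/mol at B3LYP-D3(BJ)/def2-SVP, 10.1 kcal/mol at B3LYP/6-31G(d), 9.6 kcal/mol at B3LYP-D3(BJ)/6-31G(d), 9.9 kcal/mol at PBE0-D3(BJ)/def2-SVP and 9.4 kcal/mol at ωB97M-V/def2-TZVP. A sceptic then asks for each shift against the method that produced the geometries. For the first of these, going from B3LYP-D3(BJ)/def2-SVP to B3LYP/6-31G(d)//B3LYP-D3(BJ)/def2-SVP, in electronic energy in the gas phase, moves the barrier, counted from the reactant at its lowest located minimum, by 0.7 kcal/mol: the two values count as about the same. With the dispersion term kept, going from B3LYP-D3(BJ)/def2-SVP to B3LYP-D3(BJ)/6-31G(d)//B3LYP-D3(BJ)/def2-SVP, in electronic energy in the gas phase, lowers the barrier, counted from the reactant at its lowest located minimum, by 1.2 kcal/mol. Turning to the other functional, going from B3LYP-D3(BJ)/def2-SVP to PBE0-D3(BJ)/def2-SVP//B3LYP-D3(BJ)/def2-SVP, in electronic energy in the gas phase, moves the barrier, counted from the reactant at its lowest located minimum, by 0.9 kcal/mol: the two values count as about the same.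

Does a surrounding continuum alter the answer? For acetonitrile, going from the gas phase to a conductor-like polarizable continuum model of acetonitrile at B3LYP-D3(BJ)/def2-SVP, in electronic energy, moves the barrier, counted from the reactant at its lowest located minimum, by 0.2 kcal/mol: the two values count as about the same; in the second model, going from the gas phase to the SMD (solvation model based on density) continuum model of acetonitrile at B3LYP-D3(BJ)/def2-SVP, in electronic energy, moves the barrier, counted from the reactant at its lowest located minimum, by 0.2 kcal/mol: the two values count as about the same. For toluene, going from the gas phase to a conductor-like polarizable continuum model of toluene at B3LYP-D3(BJ)/def2-SVP, in electronic energy, moves the barrier, counted from the reactant at its lowest located minimum, by 0.1 kcal/mol: the two values count as about the same; in the second model, going from the gas phase to the SMD (solvation model based on density) continuum model of toluene at B3LYP-D3(BJ)/def2-SVP, in electronic energy, moves the barrier, counted from the reactant at its lowest located minimum, by 0.1 kcal/mol: the two values count as about the same.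

One question remains: where does the step lead? The calculation reports a -47.4 kcal/mol reaction energy at B3LYP-D3(BJ)/def2-SVP in the gas phase, in electronic energy, between the minima at the two ends of the path. It also reports a -53.0 kcal/mol reaction energy at ωB97M-V/def2-TZVP//B3LYP-D3(BJ)/def2-SVP in the gas phase, in electronic energy, between the minima at the two ends of the path.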